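In the reactant `[CH2:3]=[CH:13][CH2:6][O:2][c:7]1[cH:11][cH:1][cH:5][cH:10][c:8]1C(F)F` a ring of six carbons carries two neighbouring substituents: the difluoromethyl group on C8 and the allyloxy group on C7, whose oxygen O2 is joined to the methylene carbon C6 of a chain of three carbons, C6, C13 and C3, with C3 as the terminal alkene carbon. C7 has two ring neighbours, C8 and C11; C11 bears a hydrogen, and the step discussed here concerns the other one, C8, the carbon that already holds the difluoromethyl group. The step as drawn is `FC(F)[c:8]1[c:7]([O:2][CH2:6][CH:13]=[CH2:3])[cH:11][cH:1][cH:5][cH:10]1>>FC(F)[C@:8]1([CH2:3][CH:13]=[CH2:6])[C:7](=[O:2])[CH:11]=[CH:1][CH:5]=[CH:10]1`. Reading the two sides against each other, C8-C3 forms, joining the terminal carbon of the chain to the ring, and O2-C6 breaks, detaching the chain from the oxygen. In the same step the double bond of the chain shifts: C13-C3 drops to a single bond and C6-C13 rises to a double bond, and the carbon once bound to oxygen is the terminal methylene of the allyl group in the product. C7-O2 rises to a double bond, and C7 is a ketone carbon in the product. In `[CH2:6]=[CH:13][CH2:3][C@:8]1(C(F)F)[CH:10]=[CH:5][CH:1]=[CH:11][C:7]1=[O:2]` C8-C7 and C10-C8 drop to single bonds, while C11-C1 and C5-C10 rise to double bonds, leaving a six-membered carbon ring with a ketone and two carbon-carbon double bonds. In the product C8 carries four different groups: the difluoromethyl group, the allyl chain through C3, the ketone carbon C7 and the ring carbon C10. It bears no hydrogen, and the structure is drawn with one configuration at this centre. At the saddle point C8, C7, O2, C6, C13 and C3 form a ring of six atoms with a chair shape, and the bonds C10-C8, C11-C1 and C5-C10 lie outside it. How high is the barrier of this step?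

Energies are electronic, at B3LYP-D3(BJ)/def2-SVP; the barrier is counted from the minimum at the reactant end of the path; each number in a solvent rests on single points at the gas-phase geometries and is set against the gas phase; 0.5 kcal/mol or less counts as about the same. For this step the calculation gives a barrier of 31.6 kcal/mol in the gas phase. The bonds of the difluoromethyl group stay as drawn on both sides. Acetonitrile lowers the barrier by 1.5 kcal/mol in the conductor-like model and lowers it by 1.0 kcal/mol in SMD. Toluene lowers the barrier by 0.8 kcal/mol in the conductor-like model and lowers it by 0.4 kcal/mol in SMD: the second counts as about the same as in the gas phase. Of the two solvents in the conductor-like model, acetonitrile gives the lower barrier, by 0.7 kcal/mol. C8 ends the step bearing the difluoromethyl group and the new bond to C3. Charges are IAO charges. The labelled atoms are the ring carbons C7, C8, C10, C5, C1 and C11, the oxygen O2 and the allyl carbons C6, C13 and C3; at them C8-C3 forms, O2-C6 breaks, and C7-O2, C6-C13, C8-C7, C13-C3, C10-C8, C11-C1 and C5-C10 change their order. The labelled atoms bear 0.22 e more charge, whatever its sign, at the transition state than at the reactant end of the path. Take 100 steps computed alike whose labelled atoms bear over 0.10 e more charge, signs aside, at the transition state: acetonitrile in the conductor-like model lowers the barrier in 64 of them, leaves it about the same in 20 and raises it in 16; this step is among the 64 with the lower barrier; in SMD acetonitrile lowers this step's barrier.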